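Start with the starting material as drawn, `CC[C@@H:6](C(C)C)[C:1](=O)[N:7]=[N+:9]=[N-:8]`. C6 carries four things: one hydrogen, an ethyl group, an isopropyl group and the carbonyl carbon C1. C1 carries the carbonyl oxygen and, on its other side, a chain of three nitrogens, the azide group. N7 is the nitrogen bonded to C1. N9 is the middle nitrogen of the chain, with a formal plus charge, and N8 is the end nitrogen, with a formal minus charge. There is no ring anywhere in the molecule, and none appears on the product side.

The whole change is drawn as `CC[C@@H:6](C(C)C)[C:1](=O)[N:7]=[N+:9]=[N-:8]>>CC[C@@H:6](C(C)C)[N:7]=[C:1]=O.[N:9]#[N:8]`. In this step the carbon C6 leaves C1 and lands on N7, and the end pair of nitrogens departs: C6-C1 breaks, C6-N7 forms and N7-N9 breaks. In the same step C1-N7 rises to a double bond and N9-N8 rises to a triple bond.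

Two molecules come out. One is the isocyanate `CC[C@H:6]([N:7]=[C:1]=O)C(C)C`, and the other is nitrogen gas, `[N:9]#[N:8]`, made up of N9 and N8. In the isocyanate the chain runs from C6 to N7, from N7 to C1, and from C1 to the carbonyl oxygen. The hydrogen, the ethyl group and the isopropyl group all stay on C6 and travel with it. As drawn, the stereo mark at C6 is the same on both sides, with N7 standing in the place that C1 held. The carbonyl oxygen stays on C1. N7 has two neighbours in both structures: C1 and N9 in the azide, C6 and C1 in the product. The formal charges of the azide group are gone from both products.

A card of this reaction's class is counted over 34 reactions that we have computed ourselves, each with a path that joins its two ends; each is, as drawn, a Curtius rearrangement; all of them start from an acyl azide in which a secondary carbon shifts (Curtius). The level is ωB97M-V/def2-TZVP//B3LYP-D3(BJ)/def2-SVP in the gas phase, the energies are electronic, and a barrier counts from the minimum at the reactant end of the path. From 25.7 kcal/mol to 29.6 kcal/mol run the middle eight tenths of the card's barriers; the median of all is 26.5 kcal/mol. The card's test on itself: each member is left out in turn and given the median of the others; the mean absolute error is 1.1 kcal/mol, and 79% of the estimates lie within two kcal/mol. Made without this reaction, the estimate is 26.6 kcal/mol. The barrier from the calculation itself is 25.5 kcal/mol. Among the card's barriers this one lies under the lower end of the span that holds eight of ten. At 1.1 kcal/mol too high, the estimate's miss is about as large as the card's mean error of 1.1 kcal/mol. At the saddle point, C6-N7 measures 2.19 Å to 2.26 Å in eight of ten of the card's reactions, 2.20 Å by the card's estimate and 2.20 Å in the calculation; C6-C1 measures 1.60 Å to 1.64 Å in eight of ten of the card's reactions, 1.60 Å by the card's estimate and 1.60 Å in the calculation; N7-N9 measures 1.75 Å to 1.81 Å in eight of ten of the card's reactions, 1.79 Å by the card's estimate and 1.79 Å in the calculation. By how far its bonds have changed, this is an early transition state.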